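Before anything is said about who gives electrons to whom, the two molecules need names: partner A is `[CH2-:8]/[N+:4](C)=[CH:5]\C#N`, which bears N4, C5 and C8, and partner B is `[CH2:2]=[CH:7]C(=O)N(C)C`, which bears C2 and C7. What has to be known at the outset is where their frontier orbitals lie. The optimised partners show the HOMO of partner A at -5.3 eV at B3LYP-D3(BJ)/def2-SVP and the LUMO of partner B at -1.1 eV at B3LYP-D3(BJ)/def2-SVP. For the opposite pairing there are the HOMO of partner B at -6.5 eV at B3LYP-D3(BJ)/def2-SVP and the LUMO of partner A at -1.4 eV at B3LYP-D3(BJ)/def2-SVP. Which pairing lies closer in energy? Here the gap from the HOMO of partner A to the LUMO of partner B at B3LYP-D3(BJ)/def2-SVP, 4.2 eV, is smaller than the gap from the HOMO of partner B to the LUMO of partner A at B3LYP-D3(BJ)/def2-SVP, 5.1 eV.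

Now the drawn structures. Partner A carries a methyl group on N4, a cyano group on C5, and a bare methylene end with a formal negative charge at C8, while N4 has a formal positive charge. Partner B has its dimethylamide group attached through the carbonyl carbon to C7, and C2 is an unsubstituted methylene end. In the product `CN(C)C(=O)[C@H:7]1[CH2:2][C@@H:5](C#N)[N:4](C)[CH2:8]1`, C5 is joined to C2 and C8 to C7, so a five-membered ring has closed. C5-C2 forms and C8-C7 forms. C2-C7 drops to a single bond, and so does N4-C5.

Do the two new bonds close in one event, or is there a stop on the way? In the calculation, the path runs in one stage. The saddle point has the exo shape, with the amide carbonyl group s-cis to the C2-C7 double bond, and its character as a true saddle point rests on a single imaginary frequency of 285i cm-1.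

How close have the carbon ends come there? In the optimised structure, C8-C7 at the transition state, 2.48 Å, is longer than C5-C2, 2.38 Å. A distance alone says nothing about bonding, and a second measure is needed; for that, the charges are IAO charges and the bond orders are of Wiberg's kind, in the IAO basis, at B3LYP-D3(BJ)/def2-SVP. By that measure, the bond order of C8-C7 at the transition state, 0.23, is smaller than that of C5-C2, 0.29. What remains of the old π bonding, which in partner A is spread over C8, N4 and C5? The same analysis assigns a C2-C7 bond order of 1.60 at the transition state and a C8-N4 bond order of 1.41. Where between the two ends of the path does this place the saddle point? On the computed bond orders, the two forming bonds have made 25% of their change in bond order on average, and the transition state is early.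

Has charge actually moved between the partners at this point? It has: partner A has given up 0.14 e of charge at the transition state.

Only now does the question of energy arise, and a convention must be fixed: barriers are counted from the complex of the two partners; unless something else is named they are given in electronic energy, in the gas phase, at ωB97M-V/def2-TZVP//B3LYP-D3(BJ)/def2-SVP. What does it cost to bend each molecule into its shape at the saddle point? According to the fragment analysis, the electronic distortion energy of partner B at B3LYP-D3(BJ)/def2-SVP in the gas phase, 3.9 kcal/mol, is smaller than that of partner A, 8.1 kcal/mol. What is returned when the bent partners meet is an electronic interaction energy of -15.7 kcal/mol between the two distorted partners at the transition state at B3LYP-D3(BJ)/def2-SVP in the gas phase. How high, then, is the climb itself? The computed answer is a barrier in electronic energy above the complex of the two partners at ωB97M-V/def2-TZVP//B3LYP-D3(BJ)/def2-SVP in the gas phase that comes to 4.0 kcal/mol. How much does that figure depend on the functional chosen? A sceptic wants the spread: on the geometries optimised at B3LYP-D3(BJ)/def2-SVP, the saddle point's and those of the minima on both sides, the barrier in electronic energy above the complex of the two partners in the gas phase comes to 2.9 kcal/mol at B3LYP-D3(BJ)/def2-SVP, 2.4 kcal/mol at M06-2X/6-31G(d), 1.2 kcal/mol at PBE0-D3(BJ)/def2-SVP, 5.5 kcal/mol at ωB97X-D/def2-TZVP and 4.0 kcal/mol at ωB97M-V/def2-TZVP. And where does the step end? The ring product lies at a reaction energy of -55.9 kcal/mol in electronic energy between the minima at the two ends of the path at ωB97M-V/def2-TZVP//B3LYP-D3(BJ)/def2-SVP in the gas phase.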